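What could the forecaster see, and what stayed hidden? The forecaster saw the drawn reaction, the bonds that change, the level and the medium. The calculation's numbers stayed hidden from it. The reaction as drawn is `Br[C:4]([CH:2]=[CH2:6])=[CH2:3].C/[N:7]=[CH:8]/C1CC1>>C[N:7]1[CH2:3][C:4](Br)=[CH:2][CH2:6][C@H:8]1C1CC1`. As drawn, from left to right, this step is a hetero-Diels-Alder reaction of a diene with a heterodienophile. Partner A is `[CH2:6]=[CH:2][C:4](=[CH2:3])Br`, which bears C2, C3, C4 and C6, and partner B is `C/[N:7]=[CH:8]/C1CC1`, which bears N7 and C8.

What do the structures themselves say? In partner A, C4 carries the bromine, and C3 and C6 are the two ends of the diene. In partner B, N7 carries a methyl group and C8 carries the cyclopropyl group. Two bonds form, C6-C8 and C3-N7, and they close a ring of six atoms in the product. C8-N7 drops to a single bond. C6-C2 and C4-C3 each drop to a single bond, and C2-C4 rises to a double bond. The bromine ends up on the new ring double bond.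

How high should the barrier be? The forecaster reasoned that a neutral partner B with only a methyl group on nitrogen would be a weak partner. It expected a higher barrier for that reason than an activated partner would face. It expected the barrier to be raised further by the large entropy penalty of joining two molecules.

What should the two new bonds look like? The forecaster thought that the two bonds would form to different extents. It reasoned that C8 should be the electrophilic site and C6 the nucleophilic one. It expected C6-C8 to be the more advanced bond, and that C3-N7 would be longer and weaker at the transition state.

And where on the path should the transition state stand? The forecaster concluded that the bonds would be roughly midway along the reaction coordinate. It judged that the position should be central.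

Now to what the calculation gives, starting with the cost of the climb. Energies are given in free energy (harmonic, 1 atm) at ωB97X-D/def2-SVP//B3LYP-D3(BJ)/def2-SVP in the gas phase and a barrier is counted from the separated molecules, unless something else is named. The transition state computed for this step is the endo one; the exo one lies lower in energy. The climb opens with 25.7 kcal/mol of electronic energy to distort partner A into its transition-state shape at B3LYP-D3(BJ)/def2-SVP in the gas phase. Beside it stands 6.2 kcal/mol of electronic energy to distort partner B into its transition-state shape at B3LYP-D3(BJ)/def2-SVP in the gas phase. Against these two costs stands an electronic interaction energy of -11.6 kcal/mol between the two distorted partners at the transition state at B3LYP-D3(BJ)/def2-SVP in the gas phase. On the electronic scale the climb comes to a barrier of 20.3 kcal/mol in electronic energy above the separated molecules at B3LYP-D3(BJ)/def2-SVP in the gas phase. The free-energy figure of the calculation is a barrier of 37.4 kcal/mol in free energy (harmonic, 1 atm) above the separated molecules at ωB97X-D/def2-SVP//B3LYP-D3(BJ)/def2-SVP in the gas phase. The blind forecast of 30.0 kcal/mol for the barrier in free energy (harmonic, 1 atm) above the separated molecules at ωB97X-D/def2-SVP//B3LYP-D3(BJ)/def2-SVP in the gas phase lies 7.4 kcal/mol under the calculated value.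

How does the whole step end? The calculation arrives at a reaction energy that comes to -21.9 kcal/mol in free energy (harmonic, 1 atm) between the separate, relaxed molecules of the two sides at ωB97X-D/def2-SVP//B3LYP-D3(BJ)/def2-SVP in the gas phase.

What do the new bonds look like at the saddle point? The optimised structure has C6-C8 at 2.57 Å at the transition state. The forecast of 2.20 Å for C6-C8 is 0.37 Å shorter than the calculated value. The other new bond comes in at C3-N7 at 1.79 Å. The forecast of 2.50 Å for C3-N7 is 0.71 Å longer than the calculated value. For comparison, the closed ring has C6-C8 at 1.54 Å at the product end of the path and C3-N7 at 1.45 Å.

What passes between the partners? By bond order is meant the Wiberg bond order in the IAO basis, by charge the IAO charge, at B3LYP-D3(BJ)/def2-SVP. On the orbital side, the gap from the HOMO of partner A to the LUMO of partner B at B3LYP-D3(BJ)/def2-SVP, 6.8 eV, is larger than the gap from the HOMO of partner B to the LUMO of partner A at B3LYP-D3(BJ)/def2-SVP, 5.4 eV. Partner A has taken up 0.19 e of charge at the transition state, and partner B has given up 0.19 e of charge at the transition state.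

How far have the bonds come at the saddle point? The calculation finds a C6-C8 bond order of 0.23 at the transition state and a C3-N7 bond order of 0.60. C6-C8 has made 23% of its change in bond order, and C3-N7 has made 60% of its change in bond order. The blind forecast that C6-C8 would be the more advanced bond does not hold: C3-N7 is further along. On average the two forming bonds stand at 41% of their change in bond order. Inside partner A the structure has a C2-C4 bond order of 1.37, a C6-C2 bond order of 1.55 and a C4-C3 bond order of 1.31. Inside partner B it has a C8-N7 bond order of 1.53. The blind forecast that the transition state would be central holds: the saddle point is central. For steps much like this one the more reliable ωB97M-V/def2-TZVP puts the reaction energy about 7 kcal/mol higher than ωB97X-D/def2-SVP does, which would make it about -15 kcal/mol in free energy for this step. For steps much like this one ωB97M-V/def2-TZVP puts the barrier about 3 kcal/mol higher than ωB97X-D/def2-SVP does.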